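A: The forecaster had the drawn step in front of it: `COC(=O)[C:4]1=[C:3](Oc2ccccc2)[CH2:5][S:9](=O)(=O)[CH2:6]1>>COC(=O)[C:4]([C:3](Oc1ccccc1)=[CH2:5])=[CH2:6].O=[S:9]=O`. It could also see which bonds change, the level, the medium and what was asked. It had no number of the calculation.

B: What can be read off that drawing?

A: A five-membered ring of C3, C4, C6, S9 and C5, with two oxygens on S9 and a double bond between C3 and C4. C3 carries the phenoxy group and C4 the methyl ester group. C5-S9 and C6-S9 break, and sulfur dioxide leaves. C5-C3 and C4-C6 each rise to a double bond, while C3-C4 drops to a single bond. As drawn, from left to right, this step is a cheletropic loss of sulfur dioxide from a 3-sulfolene to a diene.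

B: How did the forecaster reason from there?

A: It reasoned that both carbon-sulfur bonds would break in a single transition state. It expected the electrons of those two bonds to flow into the new pi system. It argued that two strong sigma bonds loosening at once should set the price of the barrier. The forecaster reasoned that the phenoxy and ester groups would conjugate with the product diene, which should lower the barrier slightly.

B: And the two sulfur bonds, would they stretch alike?

A: The forecaster assumed that the departing sulfur dioxide would carry electron density away. It expected the phenoxy group on C3 to stabilize electron-poor character at C5, probably mistakenly, since by resonance that group would stabilize such character at C6 instead. It expected the ester group on C4 to stabilize electron-rich character at C6, probably also mistakenly, since by resonance the ester would stabilize such character at C5 instead. It concluded that C5-S9 should be somewhat more advanced, and that C5-S9 should be the longer bond at the transition state.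

B: What about the overall look of that point?

A: The forecaster pictured bond breaking and pi-bond formation roughly midway between reactant and product. It judged the transition state central.

B: Now the calculation. How high is the climb?

A: Energies are given in electronic energy at ωB97M-V/def2-TZVP//B3LYP-D3(BJ)/def2-SVP in the gas phase, unless something else is named, and a barrier is counted from the minimum at the reactant end of the path. Now the climb, level by level. Keeping the structures of the saddle point and of the minima on both sides as B3LYP-D3(BJ)/def2-SVP gave them, the barrier in electronic energy above the minimum at the reactant end of the path in the gas phase is 19.0 kcal/mol at B3LYP-D3(BJ)/def2-SVP, 22.8 kcal/mol at B3LYP/6-31G(d), 21.6 kcal/mol at B3LYP-D3(BJ)/6-31G(d), 28.3 kcal/mol at ωB97X-D/def2-SVP and 33.5 kcal/mol at ωB97M-V/def2-TZVP. The blind forecast of 32.0 kcal/mol for the barrier in electronic energy above the minimum at the reactant end of the path at ωB97M-V/def2-TZVP//B3LYP-D3(BJ)/def2-SVP in the gas phase was 1.5 kcal/mol too low, which counts as a hit.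

B: And the whole step?

A: The balance comes to a 14.1 kcal/mol reaction energy in electronic energy between the minima at the two ends of the path at ωB97M-V/def2-TZVP//B3LYP-D3(BJ)/def2-SVP in the gas phase.

B: Then the stretched bonds. Take C5-S9.

A: The optimised structure has C5-S9 measuring 1.84 Å at the reactant end of the path and C5-S9 measuring 2.21 Å at the transition state. The forecast of 2.48 Å for C5-S9 was 0.27 Å too long.

B: And C6-S9?

A: Here the calculation has C6-S9 measuring 1.83 Å at the reactant end of the path and C6-S9 measuring 2.44 Å at the transition state. The forecast of 2.32 Å for C6-S9 was 0.12 Å too short, which counts as a hit. Side by side, C5-S9 at the transition state, 2.21 Å, is shorter than C6-S9, 2.44 Å.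

B: How far have the bonds come at the saddle point?

A: By bond order is meant the Wiberg bond order in the IAO basis, by charge the IAO charge, at B3LYP-D3(BJ)/def2-SVP. The two sulfur bonds stand at C5-S9 with a bond order of 0.40 at the transition state and C6-S9 with a bond order of 0.29. The carbon skeleton shows C5-C3 with a bond order of 1.30, C4-C6 with a bond order of 1.42 and C3-C4 with a bond order of 1.34.

B: As progress?

A: C5-S9 has made 50% of its change in bond order, and C6-S9 has made 62% of its change in bond order. The forecast that C5-S9 would be the longer and more advanced bond does not hold. The two breaking bonds have made 56% of their change in bond order on average. The saddle point has a synchronicity of 0.89 at the transition state. Along the path the bonds change in one stage.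

B: And its position on the path?

A: The blind forecast that the transition state would be central holds: the transition state is central.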